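The question: what barrier and what transition state belong to the step `Cl[C:8]1=[C:3](c2ccncc2)[CH2:2][C:1](=[O:5])[CH2:9]1>>[O+:5]#[C-:1].Cl[C:8](=[CH2:9])[C:3](c1ccncc1)=[CH2:2]`?

At first sight of the structures the forecaster reasoned that the cost would lie in two strong carbon-carbon single bonds. They would have to stretch a long way before the new pi bonds and the triple bond of carbon monoxide could pay anything back.

The structures show what has to change. The five-membered ring of the reactant holds C1, C2, C3, C8 and C9. C1 carries O5 as a carbonyl group, and C2 and C9 are the methylene groups on either side of it. C3 bears the pyridine ring, C8 bears the chlorine, and the ring double bond joins these two atoms. C9-C1 and C2-C1 break, so C1 leaves with O5, and the carbon-oxygen bond ends as the triple bond of carbon monoxide. C9-C8 and C3-C2 each rise to a double bond, and C8-C3 drops to a single bond. What stays behind is a diene with methylene ends at C9 and C2.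

The forecaster reasoned that the chlorine and the pyridine ring should extend conjugation in the product diene and should take something off the barrier. It judged that the cost of breaking the ring at two bonds would still dominate, and it concluded that its figure for the barrier should rest on that cost. The two ends of the ring differ, so the forecaster expected the two bonds to differ at the saddle point. The forecaster mistakenly thought that the pyridine ring on C3 should delocalize the character developing at C2 better than the chlorine on C8 could do for C9, though a radical or charge at C2 would spread to C8, not into a group on the middle carbon of that allyl unit. On that premise, C2-C1 should be stretched further than C9-C1. The forecaster pictured both bonds stretched beyond a normal single bond and the carbon-oxygen bond still shortening toward a triple bond. It concluded that the transition state would stand in the middle of the path.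

The step drawn here, read from left to right, is a cheletropic loss of carbon monoxide from a cyclic ketone to a diene.

Now the calculation. What follows is electronic energy at ωB97M-V/def2-TZVP on geometries from B3LYP-D3(BJ)/def2-SVP in the gas phase wherever nothing else is named, with each barrier counted from the reactant at its lowest located minimum. For the overall change, the calculation arrives at a reaction energy in electronic energy between the separate, relaxed molecules of the two sides at ωB97M-V/def2-TZVP//B3LYP-D3(BJ)/def2-SVP in the gas phase that comes to 25.7 kcal/mol. For the climb to the saddle point, it gives a barrier in electronic energy above the reactant at its lowest located minimum at ωB97M-V/def2-TZVP//B3LYP-D3(BJ)/def2-SVP in the gas phase that comes to 56.9 kcal/mol. The blind forecast of 50.0 kcal/mol for the barrier in electronic energy above the reactant at its lowest located minimum at ωB97M-V/def2-TZVP//B3LYP-D3(BJ)/def2-SVP in the gas phase lies 6.9 kcal/mol under the calculated value.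

The saddle point itself has a single imaginary frequency of 500i cm-1, and the path has a single stage.

Next comes the geometry of the two breaking bonds. On the C9 side, the optimised structures have C9-C1 at 1.53 Å at the reactant end of the path and C9-C1 at 2.16 Å at the transition state. The forecast of 2.08 Å for C9-C1 is 0.08 Å shorter than the calculated value and counts as a hit. On the C2 side, they have C2-C1 at 1.53 Å at the reactant end of the path and C2-C1 at 2.09 Å at the transition state. The forecast of 2.25 Å for C2-C1 is 0.16 Å longer than the calculated value. The guess that C2-C1 would be stretched further than C9-C1 does not hold.

The electrons come next. By bond order is meant the Wiberg bond order in the IAO basis, by charge the IAO charge, at B3LYP-D3(BJ)/def2-SVP. The bond order of C9-C1 at the transition state, 0.38, and that of C2-C1, 0.43, are about the same. Inside the diene unit the saddle point has a C9-C8 bond order of 1.43 at the transition state, a C3-C2 bond order of 1.38 and a C8-C3 bond order of 1.34. The departing carbonyl group shows a C1-O5 bond order of 2.27. Its carbon appears as C1 with a charge of 0.40 e at the reactant end of the path and as C1 with a charge of 0.21 e at the transition state.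

How far have the two breaking bonds come? C9-C1 stands at 60% of its change in bond order, and C2-C1 stands at 56% of its change in bond order. The two breaking bonds have made 58% of their change in bond order on average. At the transition state, C9-C1 and C2-C1 are about equally far along. In the motion across the saddle point, C9-C1 makes up 44% of the stretching of the two breaking bonds in the imaginary mode, and C2-C1 makes up 56% of the stretching of the two breaking bonds in the imaginary mode.

That leaves the look of the transition state. The blind forecast that the transition state would be central holds: this is a central transition state.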